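At the reactant end of the path every bond stands as on the left of this reaction: `N#Cc1ccc([C@@:9]2(c3ccccc3)[CH2:7][C:5](=O)[O:4]2)cc1>>N#Cc1ccc([C:9](c2ccccc2)=[CH2:7])cc1.O=[C:5]=[O:4]`. The step drawn here, read from left to right, is a loss of carbon dioxide from a beta-lactone ([2+2] cycloreversion to an alkene).

What follows concerns this one molecule and this one path. The reactant holds a four-membered ring. Going round it one meets C9, C7, C5 and O4, and the ring closes from O4 back to C9. C9 carries two aryl groups outside the ring, a plain phenyl ring and a phenyl ring with a cyano group para to the point of attachment, and as drawn it is a stereocentre. C7 is a methylene carbon. C5 is the carbonyl carbon, with one oxygen outside the ring and O4 inside it.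

Comparing the two sides of the arrow, C5 and O4 leave with the exocyclic oxygen as carbon dioxide, and C7 and C9 remain in the alkene. Both aryl groups stay on C9, and the cyano group stands unchanged on both sides. On the right of the arrow C9 is an alkene carbon and the stereocentre is gone. Two bonds break, C7-C5 and C9-O4, and they are opposite edges of the ring, sharing no atom. C7-C9 rises to a double bond, and O4-C5 rises to a double bond.

Several things are open, and the drawing settles none of them. Do the two breaking bonds change together, or one after the other? Where along the path does the transition state lie, and how high does it stand? Does the path halt anywhere on the way?

Only a computed path can speak to these questions. Barriers are counted from the minimum at the reactant end of the path; unless something else is named they are given in electronic energy, in the gas phase, at B3LYP-D3(BJ)/def2-SVP. Charges are IAO charges and bond orders are Wiberg bond orders in the IAO basis.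

The bonds to watch are C7-C5 and C9-O4. How do these two stand in the middle of the stretch in which the bonds change? 50% into the stretch of the path in which the bonds change, the electronic energy at B3LYP-D3(BJ)/def2-SVP in the gas phase stands at 27.6 kcal/mol above the minimum at the reactant end of the path; C7-C5 is 1.62 Å long (bond order 0.79), C9-O4 is 2.23 Å long (0.24).

The saddle point is the next thing to locate. The transition state comes at 56% of the stretch of the path in which the bonds change, and judged by how far the bond changes have come, the transition state is central. The climb to it comes out as a 28.3 kcal/mol barrier in electronic energy above the minimum at the reactant end of the path at B3LYP-D3(BJ)/def2-SVP in the gas phase. The same climb also comes out as a 35.9 kcal/mol barrier in electronic energy above the minimum at the reactant end of the path at ωB97M-V/def2-TZVP//B3LYP-D3(BJ)/def2-SVP in the gas phase.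

How do the two ring bonds compare in their timing? Along the path C7-C5 lags behind C9-O4. C9-O4 is half changed at 36% of the stretch of the path in which the bonds change, and C7-C5 is half changed at 67% of that stretch.

Does the path pause between its two ends? The path has a single stage.

Attention then moves to the closing part of the stretch and to the same two ring bonds, with C7-C5 as the link that joins the carbon of the departing carbon dioxide to the methylene carbon. 97% into the stretch of the path in which the bonds change, the electronic energy at B3LYP-D3(BJ)/def2-SVP in the gas phase stands at 2.6 kcal/mol above the minimum at the reactant end of the path; C7-C5 is 2.23 Å long (bond order 0.10), C9-O4 is 2.52 Å long (0.01). At 97% of that stretch the path is not yet at its end: the energy there lies 20.4 kcal/mol above the minimum at the product end of the path. The step carries a reaction energy of -17.8 kcal/mol in electronic energy between the minima at the two ends of the path at B3LYP-D3(BJ)/def2-SVP in the gas phase.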